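Reading the reactant, `[H]/[N:3]=[C:5](/[C:1](C)=[CH:8]\C)[NH2:9]`, group by group: C5 carries the amino nitrogen N9 and the imine nitrogen N3, which has one hydrogen of its own, and its third neighbour is C1, so this is an amidine. C1 bears a methyl group and is double-bonded to C8, and C8 bears one hydrogen and a second methyl group. That puts an alkene right next to the amidine carbon, with a methyl group on each alkene carbon. There is no ring in the drawing, and no atom has a formal charge. The step as drawn is `[H]/[N:3]=[C:5](/[C:1](C)=[CH:8]\C)[NH2:9]>>C[CH:8]([C:1](C)=[C:5]=[NH:3])[NH2:9]`.

A class means here the same pattern of bonds that form, break or change their order, between the same elements; its members are steps of two public data sets, computed anew.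

The amino nitrogen N9 is the atom that changes its carbon partner: N9-C8 forms and C5-N9 breaks, in the same step. One bond forms and one breaks, then, and N9 keeps both its hydrogens. The chain of C8, C1 and C5 stays intact, and the double bond within it changes place: C1-C8 drops to a single bond and C5-C1 rises to a double bond. C5-N3 is drawn as a double bond on both sides, and N3 keeps its hydrogen. Both methyl groups stay on their carbons. At the saddle point, four of the five labelled atoms, N9, C5, C1 and C8, form a ring, and C5-N3 lies outside it.

The product is a ketenimine: C5 now bears nothing but its two double bonds, to C1 and to N3, and C8 is a saturated carbon bearing the amino group, its hydrogen, its methyl group and C1.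

Barriers from the minimum at the reactant end of the path, in electronic energy, in the gas phase, on geometries optimised at B3LYP-D3(BJ)/def2-SVP. 66.3 kcal/mol at B3LYP/def2-SVP, 66.6 kcal/mol at B3LYP-D3(BJ)/def2-SVP: this step's barrier moves by +0.3 kcal/mol between the two. Of its class 181 steps are computed alike: for them that move has a median of -0.4 kcal/mol, and eight of ten lie between -1.1 kcal/mol and +0.1 kcal/mol: this step lies over the upper end of that span. The class's median move, -0.4 kcal/mol, is small: what counts on a next step of this class computed alike is the allowance: the barrier at B3LYP/def2-SVP with the median added came within 0.7 kcal/mol of the barrier at B3LYP-D3(BJ)/def2-SVP in eight of ten or more of these steps. On this step itself 66.3 kcal/mol with the median added gives 65.9 kcal/mol, 0.7 kcal/mol from the 66.6 kcal/mol at B3LYP-D3(BJ)/def2-SVP: within that allowance; that allowance is the span's longer side: a step can lie beyond the nearer end of the span and within the allowance; taken as it is, the barrier at B3LYP/def2-SVP misses that at B3LYP-D3(BJ)/def2-SVP by 0.3 kcal/mol; this step is one of the 181 steps counted.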